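Exam question: for the step `o1c(C)ccc1/C=C/C(O)=C/C(/[CH:6]=[CH:2]/c1oc(C)cc1)=O.[CH:9]1C[CH:4]=[CH:8][CH:7]=1>>Cc1ccc([C@H:2]2[C@@H:4]3[CH:8]=[CH:7][C@H:9]([C@@H:6]2C(/C=C(O)/C=C/c2ccc(o2)C)=O)C3)o1`, which bonds change at the reacting atoms, what does the transition state look like, and how large is the barrier?

C2-C4 and C6-C9 have to form, and these two new bonds join the substrate to the cyclopentadiene. No bond breaks outright. C2-C6 becomes a single bond, C4-C8 drops to a single bond, C7-C9 falls to a single bond, and C8-C7 turns into a double bond. The reaction is a Diels-Alder reaction.

Next come the groups on the reacting atoms. In the substrate, C2 carries a furan ring with a methyl group on it, and C6 carries a carbonyl carbon. Beyond that carbonyl group stands a carbon-carbon double bond with a hydroxyl group on it. In the cyclopentadiene, C4 and C9 are the outer carbons of the two double bonds, and a methylene group joins them. In the product that methylene group bridges C4 and C9.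

C2 and C6 carry different groups, and this opens three questions. In this answer, Wiberg bond orders and charges are those of GFN2-xTB. How long are the two new bonds at the transition state? Which of them has the greater bond order there? Which partner gives up charge? Both energies and geometries were produced by a neural network potential, OrbMol v2. The potential imitates ωB97M-V with def2-TZVPD. A small network trained on like steps at the potential's target DFT level corrected geometries and energies alike.

The transition state has 2.13 Å for C2-C4 and 2.26 Å for C6-C9 in the transition structure. For the same two bonds, the computation returns C2-C4 with a bond order of 0.35 and C6-C9 with a bond order of 0.28. Within the substrate, the saddle point shows C2-C6 with a bond order of 1.39. Within the cyclopentadiene, it shows C4-C8 with a bond order of 1.44, C8-C7 with a bond order of 1.40 and C7-C9 with a bond order of 1.47. As for charge, the cyclopentadiene has given up electron density at the transition state, and the substrate has taken up electron density at the saddle point.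

How high is the step, and where does the energy of the product side lie? For these two answers, gas-phase electronic energy is meant, counted from the complex of both partners. The calculation gives a 20.2 kcal/mol barrier for this step. The overall change comes to a reaction energy of -18.3 kcal/mol, from start to end of the path. The barrier counts from one arrangement and conformer of the partners, and a lower one may exist.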